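A: Take `C[CH2:8][CH:9](N)[C:4](C)(C)[C:3](=O)O>>C[C:4](C)=[CH:9]N.C[CH2:8][C:3](=O)O`. The forecaster thought of a concerted four-centre rearrangement with fragmentation.

B: Walk me through the drawing before we go on. What is attached to what?

A: C3 is the carboxyl carbon and sits on C4, which also carries two methyl groups. C9 bears the amino group and is joined to C4 and to C8. C8 is a methylene carbon with a methyl group on it. On the product side C3 sits on C8, and the molecule has come apart into two fragments. C8-C3 forms, C4-C3 and C9-C8 break, and C4-C9 rises to a double bond. The reacting atoms C3, C4, C9 and C8 make up a ring of four atoms at the transition state.

B: What did the forecaster make of such a ring?

A: The forecaster reasoned that a suprafacial four-electron process of this kind would lack favourable orbital overlap. It argued that two strong carbon-carbon bonds would have to weaken at the same time. It expected the migrating carbon to be only loosely bound on both sides. It also expected diradical character at the transition state.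

B: Would the substituents offer any relief?

A: The amino group on C9 should donate its lone pair into the developing double bond. The two methyl groups on C4 should stabilize the radical or cationic character growing there. The forecaster thought the two oxygens on C3 could tolerate partial charge or spin. It concluded that these groups would lower the barrier and leave the forbidden nature of the step unchanged.

B: And what shape did it give the transition state?

A: The forecaster reasoned that C4-C3 would break as C8-C3 formed with nearly matching strength. It expected a modest overall energy change and a transition state roughly midway. The forecaster pictured both partial bonds to C3 as long and of similar length. C4-C3 should be a little shorter than C8-C3.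

B: Then let us turn to the calculation. What energies are we talking about?

A: Unless something else is named, an energy here is an electronic energy at ωB97M-V/def2-TZVP on geometries from B3LYP-D3(BJ)/def2-SVP in the gas phase, and a barrier is counted from the minimum at the reactant end of the path.

B: How high is the climb?

A: The calculation arrives at an 85.0 kcal/mol barrier in electronic energy above the minimum at the reactant end of the path at ωB97M-V/def2-TZVP//B3LYP-D3(BJ)/def2-SVP in the gas phase. The blind forecast of 63.0 kcal/mol for the barrier in electronic energy above the minimum at the reactant end of the path at ωB97M-V/def2-TZVP//B3LYP-D3(BJ)/def2-SVP in the gas phase was 22.0 kcal/mol too low. The step comes with a 15.2 kcal/mol reaction energy in electronic energy between the minima at the two ends of the path at ωB97M-V/def2-TZVP//B3LYP-D3(BJ)/def2-SVP in the gas phase.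

B: Now the new bond to C3.

A: The optimised path has C8-C3 measuring 1.51 Å at the product end of the path and C8-C3 measuring 1.91 Å at the transition state. The forecast of 2.25 Å for C8-C3 was 0.34 Å too long.

B: And the bond that C3 leaves?

A: That one starts as C4-C3 measuring 1.52 Å at the reactant end of the path, and next comes C4-C3 measuring 1.58 Å at the transition state. The forecast of 2.15 Å for C4-C3 was 0.57 Å too long.

B: What about the remaining breaking bond, C9-C8?

A: Its geometry goes from C9-C8 measuring 1.54 Å at the reactant end of the path to C9-C8 measuring 2.44 Å at the transition state.

B: Lengths are one measure. Can you give me the electronic side?

A: Charges are IAO charges and bond orders are Wiberg bond orders in the IAO basis, at B3LYP-D3(BJ)/def2-SVP. The computed structure has C8-C3 with a bond order of 0.57 at the transition state, C4-C3 with a bond order of 0.83 and C9-C8 with a bond order of 0.17. Beside them stands C4-C9 with a bond order of 1.02. On the methylene carbon the charges run from C8 with a charge of -0.24 e at the reactant end of the path to C8 with a charge of -0.39 e at the transition state. On the amino-bearing carbon they run from C9 with a charge of 0.01 e at the reactant end of the path to C9 with a charge of 0.15 e at the transition state.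

B: In what sequence do the bonds move?

A: Along the path the bonds change in one stage. Along the path C4-C3 lags behind C8-C3, and along the path C4-C3 lags behind C9-C8.

B: Where on the path does the transition state stand overall?

A: C8-C3 stands at 59% of its change in bond order at the transition state. C4-C3 stands at 11% of its change in bond order, and C9-C8 stands at 83% of its change in bond order. The breaking C4-C3 and the forming C8-C3 are less closely matched at the transition state than the forecaster expected. On average the three forming and breaking bonds stand at 51% of their change in bond order. The blind forecast that the transition state would be central holds: the transition state is central.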